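How does the step `C[C:2]#[N+:9][CH2-:8].C1COC([C:6]#[N:4])O1>>C[C:2]1=[N:9][CH2:8][N:4]=[C:6]1C1OCCO1` proceed, and how high is its barrier?

The frontier orbitals open the answer, and they need the two molecules named: partner A is `[CH2-:8][N+:9]#[C:2]C`, which bears C2, C8 and N9, and partner B is `[N:4]#[C:6]C1OCCO1`, which bears N4 and C6. The calculation places the HOMO of partner A at -5.3 eV at B3LYP-D3(BJ)/def2-SVP and the LUMO of partner A at -0.1 eV at B3LYP-D3(BJ)/def2-SVP. Beside these stand the HOMO of partner B at -8.1 eV at B3LYP-D3(BJ)/def2-SVP and the LUMO of partner B at 0.2 eV at B3LYP-D3(BJ)/def2-SVP. Which pairing of filled and empty orbital has the narrower spacing? The gap from the HOMO of partner B to the LUMO of partner A at B3LYP-D3(BJ)/def2-SVP, 7.9 eV, is larger than the gap from the HOMO of partner A to the LUMO of partner B at B3LYP-D3(BJ)/def2-SVP, 5.5 eV.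

The step drawn here, read from left to right, is a 1,3-dipolar cycloaddition of a nitrile ylide to a nitrile.

Now the structures. In partner A, a methyl group sits on C2, C2 is triply bonded to N9, which carries a formal positive charge, and C8 is a methylene end with a formal negative charge. In partner B, C6 and N4 make up the cyano group, which sits on the carbon between the two oxygens of a five-membered ring. Two bonds form, C2-C6 and C8-N4. The product holds two five-membered rings. C6-N4 is drawn triple in partner B and double in the product, and C2-N9 likewise goes from triple in partner A to double in the product. This leaves several open questions. How long are the new bonds at the saddle point, and how far has each come? Which partner gives electrons? What does it cost to bend each partner into shape?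

The optimised saddle point has C2-C6 at 2.19 Å and C8-N4 at 2.56 Å at the transition state. The closed ring has C2-C6 measuring 1.49 Å at the product end of the path and C8-N4 measuring 1.45 Å. For the electronic picture, the charges are IAO charges and the bond orders are of Wiberg's kind, in the IAO basis, at B3LYP-D3(BJ)/def2-SVP. Here the bond order of C8-N4 at the transition state, 0.18, is smaller than that of C2-C6, 0.29. In terms of progress, C2-C6 has made 28% of its change in bond order at the transition state, and C8-N4 has made 17% of its change in bond order. The neighbouring bonds appear as C6-N4 with a bond order of 2.61 and C8-N9 with a bond order of 1.55. On average the two forming bonds stand at 22% of their change in bond order, and the saddle point is early. Along the reaction coordinate, the path has a single stage.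

Electron flow comes next. Partner A has given up 0.21 e of charge at the transition state, and partner B has taken up 0.21 e of charge at the transition state. The nitrogen of the cyano group shows N4 with a charge of -0.22 e at the reactant end of the path beside N4 with a charge of -0.32 e at the transition state.

The cost of reaching this shape is a question of energy. Unless something else is named, an energy here is an electronic energy at ωB97M-V/def2-TZVP on geometries from B3LYP-D3(BJ)/def2-SVP in the gas phase, and a barrier is counted from the complex of the two partners. For the bending of the two partners, the electronic distortion energy of partner B at B3LYP-D3(BJ)/def2-SVP in the gas phase, 7.2 kcal/mol, is smaller than that of partner A, 9.6 kcal/mol. Set against that cost is an electronic interaction energy of -17.1 kcal/mol between the two distorted partners at the transition state at B3LYP-D3(BJ)/def2-SVP in the gas phase.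

How high, then, is the step? The calculation arrives at a barrier in electronic energy above the complex of the two partners at ωB97M-V/def2-TZVP//B3LYP-D3(BJ)/def2-SVP in the gas phase that comes to 8.9 kcal/mol. Where does it end? The ring closes with a -63.4 kcal/mol reaction energy in electronic energy between the minima at the two ends of the path at ωB97M-V/def2-TZVP//B3LYP-D3(BJ)/def2-SVP in the gas phase.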